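What do two kinds of calculation give for the barrier of this step, and what is to be allowed for on a next step of its class? In `C1CC1[N+:9](=[CH2:6])[O-:2].COC[N:8]=[CH2:3]>>COC[N:8]1[O:2][N:9](C2CC2)[CH2:6][CH2:3]1` the cyclopropyl ring sits on N9, the atom between the reacting atoms C6 and O2, and the methoxymethyl group sits on the reacting atom N8 of the partner. As drawn, from left to right, this step is a 1,3-dipolar cycloaddition of a nitrone to an imine. This way round is one of two ways in which these two partners could add; calculation alone does not settle which way such partners take in an experiment. The nitrone is a chain of three atoms, O2, N9 and C6: O2 bears the negative formal charge, N9 the positive one, and C6 is a methylene end double-bonded to N9. The imine offers two atoms, C3 and N8, joined by a double bond, and C3 is a methylene end as well. C6-C3 forms between the two methylene ends, and O2-N8 forms between the oxygen and the imine nitrogen. C6-N9 drops to a single bond, and C3-N8 drops to a single bond. The product `COC[N:8]1[CH2:3][CH2:6][N:9](C2CC2)[O:2]1` is a neutral five-membered ring in which O2 stands between N8 and N9, and C6 and C3 are two linked methylene groups. On geometries from B3LYP-D3(BJ)/def2-SVP throughout: electronic energies in the gas phase, with barriers from the separated molecules. This step's numbers are for its endo transition state. At B3LYP-D3(BJ)/def2-SVP this step's barrier is 18.1 kcal/mol, at B3LYP-D3(BJ)/def2-TZVP 23.4 kcal/mol: a move by +5.3 kcal/mol. In its class the 65 steps computed alike have a median move of +5.2 kcal/mol; the middle eight tenths reach from +4.1 kcal/mol to +6.7 kcal/mol: this step lies inside that span. For a next step of this class computed alike, add the class's median to its barrier at B3LYP-D3(BJ)/def2-SVP and allow 1.5 kcal/mol either way for the barrier at B3LYP-D3(BJ)/def2-TZVP: it held in eight of ten or more of these steps. Two distances for this step: 5.3 kcal/mol between its barriers at B3LYP-D3(BJ)/def2-SVP and at B3LYP-D3(BJ)/def2-TZVP as they stand, 0.1 kcal/mol once the median is added (23.3 kcal/mol): the latter is within the allowance. This step does not belong to the 65 steps counted.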